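`C[C:2](C[C:9](C)(C)[C:4](=O)O)=[CH2:6]`

Four atoms make up the ring in which the bonds change at the saddle point: C2, C6, C4 and C9. The step itself reads `C[C:2](C[C:9](C)(C)[C:4](=O)O)=[CH2:6]>>C[C:2]1([CH2:6][C:4](=O)O)C[C:9]1(C)C`. In the reactant `[CH2:6]=[C:2](C)C[C:9](C)(C)[C:4](=O)O`, C9 is a quaternary carbon that carries two methyl groups, the carboxyl carbon C4 and a methylene link to C2. C2 holds a methyl group and the terminal methylene C6. In the product `C[C:9]1(C)C[C:2]1(C)[CH2:6][C:4](=O)O`, the carboxyl group stands on C6, and C9, the linking methylene and C2 make up a three-membered ring.

Reading the two structures against each other gives the changes. C9-C4 breaks and C4-C6 forms, so the carboxyl group passes from C9 to C6. C9-C2 forms and closes the small ring. C2-C6 drops to a single bond.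

The saddle point and the minima on both sides of it were optimised at B3LYP-D3(BJ)/def2-SVP in the gas phase; each further level enters as a single point on those structures. Two questions are open. How high is the barrier of this carboxyl shift? By how much does the number differ between the levels considered for this one saddle point?

A convention comes before any energy: unless something else is named, an energy here is an electronic energy at B3LYP-D3(BJ)/def2-SVP in the gas phase, and a barrier is counted from the minimum at the reactant end of the path.

For the barrier, on the geometries optimised at B3LYP-D3(BJ)/def2-SVP, the saddle point's and those of the minima on both sides, the barrier in electronic energy above the minimum at the reactant end of the path in the gas phase comes to 82.9 kcal/mol at B3LYP-D3(BJ)/def2-SVP, 83.7 kcal/mol at B3LYP/def2-SVP and 83.3 kcal/mol at ωB97M-V/def2-TZVP.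

The reaction energies form a separate matter. The geometry's own level yields a reaction energy in electronic energy between the minima at the two ends of the path at B3LYP-D3(BJ)/def2-SVP in the gas phase that comes to 5.7 kcal/mol. With the dispersion term left out, the calculation has a reaction energy in electronic energy between the minima at the two ends of the path at B3LYP/def2-SVP//B3LYP-D3(BJ)/def2-SVP in the gas phase that comes to 5.2 kcal/mol. The third level returns a reaction energy in electronic energy between the minima at the two ends of the path at ωB97M-V/def2-TZVP//B3LYP-D3(BJ)/def2-SVP in the gas phase that comes to 4.9 kcal/mol.

There remain the shifts of the barrier against the geometry's own level. As for the dispersion term, at B3LYP-D3(BJ)/def2-SVP, in electronic energy, the D3(BJ) dispersion term moves the barrier, counted from the minimum at the reactant end of the path, by 0.8 kcal/mol, which counts as about the same. As for the third level, in electronic energy in the gas phase, the change from B3LYP-D3(BJ)/def2-SVP to ωB97M-V/def2-TZVP//B3LYP-D3(BJ)/def2-SVP moves the barrier, counted from the minimum at the reactant end of the path, by 0.4 kcal/mol, which counts as about the same.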